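Let us begin with what sits on the reacting atoms. In `c1ccc([N+:3](=[CH2:9])[O-:5])cc1` the nitrogen N3 carries a phenyl ring and a formal positive charge, the oxygen O5 a formal negative charge, and C9 is a bare methylene end. In `C[C:2]#[C:7]Br` the triple bond joins C2, which bears a methyl group, and C7, which bears the bromine. The product we draw is `C[C:2]1=[C:7](Br)[O:5][N:3](c2ccccc2)[CH2:9]1`. Reading across, two bonds form: C9-C2 forms at the methyl-bearing carbon, and O5-C7 forms at the bromine-bearing carbon. The double bond C9-N3 drops to a single bond. The drawn triple bond of the alkyne ends as the double bond of the new heterocycle, and the formal charges on N3 and O5 are gone in the product. At the saddle point the reacting atoms C9, N3, O5, C7 and C2 form a ring of five atoms.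

Now we need an energy, and a convention for it: the level is B3LYP-D3(BJ)/def2-SVP in the gas phase and the energies are given in electronic energy, unless something else is named; a barrier is counted from the separated molecules. How high is the saddle point where its geometry was optimised? For that we write on the board a barrier in electronic energy above the separated molecules at B3LYP-D3(BJ)/def2-SVP in the gas phase that comes to 7.0 kcal/mol. And what does the ring closure release? Here the calculation finds a -55.6 kcal/mol reaction energy in electronic energy between the separate, relaxed molecules of the two sides at B3LYP-D3(BJ)/def2-SVP in the gas phase.

We keep these geometries, saddle point and minima alike, and ask what single points on them say. How far does the number differ from one level to another? Two levels remain for us to go through. The next entry on the board is a barrier in electronic energy above the separated molecules at M06-2X/6-31G(d)//B3LYP-D3(BJ)/def2-SVP in the gas phase that comes to 9.2 kcal/mol. Set against the geometry's own level, in electronic energy in the gas phase, the change from B3LYP-D3(BJ)/def2-SVP to M06-2X/6-31G(d)//B3LYP-D3(BJ)/def2-SVP raises the barrier, counted from the separated molecules, by 2.2 kcal/mol. Beside it stands a -60.6 kcal/mol reaction energy in electronic energy between the separate, relaxed molecules of the two sides at M06-2X/6-31G(d)//B3LYP-D3(BJ)/def2-SVP in the gas phase.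

Then the remaining level. For the ring closure we note a -53.0 kcal/mol reaction energy in electronic energy between the separate, relaxed molecules of the two sides at M06-2X/def2-TZVP//B3LYP-D3(BJ)/def2-SVP in the gas phase. On the same geometries we obtain a barrier in electronic energy above the separated molecules at M06-2X/def2-TZVP//B3LYP-D3(BJ)/def2-SVP in the gas phase that comes to 13.0 kcal/mol. Against our starting entry, in electronic energy in the gas phase, the change from B3LYP-D3(BJ)/def2-SVP to M06-2X/def2-TZVP//B3LYP-D3(BJ)/def2-SVP raises the barrier, counted from the separated molecules, by 6.0 kcal/mol.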